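`[Pd:6](<-[C:3]1N(C=CN1C(C)C)C(C)C)([C@H:5]([CH2:1]c1c(ccc(c1)NC(C[C@@H]1Cc2c(OC1)cccc2)=O)OC)C(OC)=O)[Cl:4]`

A: The organic partner is an ester chain held on palladium through C5, which is bonded to Pd6, to C1 and to the methyl ester group. C1 carries H1 and an aryl ring with a methoxy group and an amide side chain ending in a chroman.

B: The step reads `[Pd:6](<-[C:3]1N(C=CN1C(C)C)C(C)C)([C@H:5]([CH2:1]c1c(ccc(c1)NC(C[C@@H]1Cc2c(OC1)cccc2)=O)OC)C(OC)=O)[Cl:4]>>[PdH:6]<-1([Cl:4])(<-[CH:5](=[CH:1]1c1c(ccc(c1)NC(=O)C[C@H]1COc2c(cccc2)C1)OC)C(=O)OC)<-[C:3]1N(C(C)C)C=CN1C(C)C`. An arrow shows a ligand atom that lends electrons to the metal, and arrows from neighbouring carbons stand together for one side-on hold.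

A: What sits on the metal?

B: In the starting complex Pd6 carries a diisopropyl imidazolylidene carbene and chloride. Though it is not drawn, at the start H1 and C1 are already held by Pd6, an agostic contact.

A: The change drawn is a beta-hydride elimination at palladium. By the drawing, Pd6-H1 forms, and C1-H1 breaks; C1 joins Pd6 as part of the bound alkene.

B: This is a single step of the cycle, from a complex treated as formed. On Pd6, C5 lies opposite C3 at the start and the former H1 opposite Cl4 at the end, and no rearranged form was calculated.

A: Behind both energies and geometries stands a neural network potential named OrbMol v2.

B: The blind forecaster saw the drawing, the type of step and a note on the start, and no number. It reasoned that the start already lay well along the path, with the carbon-hydrogen bond pre-activated, and that only a short slide of H1 onto Pd6 was needed, which suggested a small barrier. It read the chloride-bearing palladium as fairly electrophilic, softened by the strong carbene donor. It judged that H1 had to arrive opposite chloride, a favourable place, with the carbene never facing the hydride. It took the ester on C5 as a slight cost, for it strengthened the bond from Pd6 to C5, and the aryl ring on C1 as a help, for its methoxy group stabilised developing positive character at C1 and the ring conjugated with the forming alkene. It expected relief of crowding around the ortho methoxy and isopropyl groups to favour the flatter alkene, and the remote amide and chroman portion to do little. It foresaw a nearly level, slightly uphill profile and a somewhat late saddle point, with Pd6-H1 almost a finished hydride bond and C1-H1 strongly stretched yet still in residual contact.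

A: How far has H1 left C1 in the calculation?

B: C1-H1 goes from 1.22 Å at the start to 1.66 Å at the transition state. The forecast of 1.55 Å for C1-H1 in the transition state proved 0.11 Å too short.

A: And how far has it reached Pd6?

B: Pd6-H1 is 1.56 Å in the transition state and 1.54 Å at the end. The guess for Pd6-H1 at the transition state, 1.57 Å, came out 0.01 Å too long. At the transition state the angle C1-H1-Pd6 is 87°, at the end 68°.

A: What do the carbons of the chain do?

B: Pd6-C1 passes from 2.25 Å at the start to 2.22 Å at the saddle. At the transition state Pd6-C5 measures 2.12 Å; it is 2.04 Å at the start and 2.23 Å at the end. C5-C1 goes from 1.48 Å through 1.41 Å at the transition state to 1.37 Å. At the end the two groups on the bound alkene stand on one side of the double bond.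

A: And the two ligands on Pd6?

B: Pd6-C3 runs from 2.08 Å at the start to 2.04 Å at the saddle and to 1.99 Å at the end. Pd6-Cl4 reads 2.37 Å at the saddle, against 2.32 Å at the start and 2.41 Å at the end.

A: OrbMol v2 was fitted to ωB97M-V/def2-TZVPD; a small network trained at this level on like steps corrected its electronic energies. Zero-point energy is not part of the electronic energies, while a hydrogen moves in this step. Counting starts at the starting minimum, with gas-phase electronic energy.

B: The computation finds a 2.2 kcal/mol barrier. The path began from a single starting conformer. For the barrier the guess came to 5.0 kcal/mol, 2.8 kcal/mol too high.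

A: What is the balance of the whole step?

B: The end minus the start comes to -0.9 kcal/mol, and the two count as level. In one direction, forward or back, the barrier is near the error of the method.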